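A: In `[N:5]1(Cc2ccccc2)C(N(CCC1)Cc1ccccc1)c1oc(cc1)C.[Br:4][CH2:7]c1ccc(F)cc1>>Cc1ccc([C@H]2N(Cc3ccccc3)CCC[N@@+:5]2(Cc2ccccc2)[CH2:7]c2ccc(F)cc2)o1.[Br-:4]`, N5-C7 forms and C7-Br4 breaks.

B: Are those the only bonds that change?

A: Yes, those two.

A: As drawn, the step is a halide displacement at carbon by a tertiary amine.

B: What is attached to the reacting atoms?

A: N5 is a ring nitrogen with three carbons on it: a ring methylene, a benzyl methylene, and the ring carbon that bears the second nitrogen and the methylfuran. C7 is a methylene carrying bromine and the para-fluorophenyl ring.

B: And the ring itself?

A: The substrate holds a six-membered ring with two nitrogens, each bearing a benzyl group.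

B: What does the drawn product look like?

A: There N5 carries four carbons and a formal positive charge, and the bromine stands apart as bromide.

B: So the open questions are these: how far apart are N5 and C7 at the transition state, how stretched is C7-Br4, and which partner gives up electrons?

A: The saddle point shows 1.99 Å for N5-C7 and 2.64 Å for C7-Br4 in the transition structure.

B: And for comparison, C7-Br4 in the reactant and N5-C7 in the product?

A: Beside those stand a C7-Br4 distance of 1.96 Å at the reactant end of the path and an N5-C7 distance of 1.54 Å at the path's end.

B: How far has each bond changed at the transition state, in terms of bonding?

A: For that, GFN2-xTB yielded both the charges and the Wiberg bond orders. The optimised saddle point shows N5-C7 with a bond order of 0.37 at the saddle and C7-Br4 with a bond order of 0.42.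

B: Which partner gives electrons?

A: The substrate has given up charge at the transition state, and the fluorobenzyl bromide has taken up charge at the saddle point.

B: How high is the barrier for this step?

A: Barriers start from the partners' complex, in gas-phase free energy (low modes after Grimme, at 298 K and 1 atm), except where stated. Behind the geometries and energies stands a neural network potential, OrbMol v2. The computation shows a barrier of 30.3 kcal/mol. A single initial conformer underlies the barrier. The potential imitates ωB97M-V in def2-TZVPD.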